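The question asks which number is the barrier of this step, and from where it is counted.

In the drawing `CCC[NH2+:4][BH3-:9].CC(=O)OC[CH:6]=[O:7]>>CCC[NH:4][BH2:9].CC(=O)OC[CH2:6][OH:7]`, N4 bears a propyl group and H4, and it is bonded to B9, which bears H9. N4 carries a formal positive charge and B9 a formal negative one. C6 is an aldehyde carbon double-bonded to O7, and its methylene neighbour leads to the ester group. The step drawn here, read from left to right, is a transfer of two hydrogens from an amine borane to a carbonyl group. H4-O7 and H9-C6 form, H4-N4 and B9-H9 break, and C6-O7 drops to a single bond.

The forecaster reasoned that the hydride transfer to C6 would carry an intrinsic cost. It expected the loss of the zwitterionic stabilisation of the amine borane to add to that cost. The inductive pull of the ester group should lower the barrier slightly. The forecaster argued that the new carbon-hydrogen and oxygen-hydrogen bonds and a stronger nitrogen-boron multiple bond would make the step exothermic.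

The setting, unless another is named: electronic energy, ωB97M-V/def2-TZVP//B3LYP-D3(BJ)/def2-SVP, the gas phase, with a barrier measured from the separated molecules. On that footing the calculation gives a 3.5 kcal/mol barrier at ωB97M-V/def2-TZVP//B3LYP-D3(BJ)/def2-SVP in the gas phase, in electronic energy, above the separated molecules. The blind forecast of 20.0 kcal/mol for the barrier in electronic energy above the separated molecules at ωB97M-V/def2-TZVP//B3LYP-D3(BJ)/def2-SVP in the gas phase came out 16.5 kcal/mol too high.

The next kind of energy brings a 4.0 kcal/mol barrier at ωB97M-V/def2-TZVP//B3LYP-D3(BJ)/def2-SVP in the gas phase, in electronic energy with zero-point energy, above the separated molecules. Enthalpy yields a 3.0 kcal/mol barrier at ωB97M-V/def2-TZVP//B3LYP-D3(BJ)/def2-SVP in the gas phase, in enthalpy, above the separated molecules. Harmonic free energy shows a 17.5 kcal/mol barrier at ωB97M-V/def2-TZVP//B3LYP-D3(BJ)/def2-SVP in the gas phase, in free energy (harmonic, 1 atm), above the separated molecules. Treating the low modes differently gives an 18.2 kcal/mol barrier at ωB97M-V/def2-TZVP//B3LYP-D3(BJ)/def2-SVP in the gas phase, in free energy (low modes after Grimme, 1 atm), above the separated molecules. A standard state is the reference pressure or concentration at which each species enters a free energy, and for a dissolved species it is the molar concentration. The molar state brings a 15.6 kcal/mol barrier at ωB97M-V/def2-TZVP//B3LYP-D3(BJ)/def2-SVP in the gas phase, in free energy (harmonic, 1 M), above the separated molecules. With the low modes treated as before, there stands a 16.3 kcal/mol barrier at ωB97M-V/def2-TZVP//B3LYP-D3(BJ)/def2-SVP in the gas phase, in free energy (low modes after Grimme, 1 M), above the separated molecules.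

The other zero is the complex of the two partners, the minimum at the reactant end of the path. That choice gives a 13.7 kcal/mol barrier at ωB97M-V/def2-TZVP//B3LYP-D3(BJ)/def2-SVP in the gas phase, in electronic energy, above the complex of the two partners. The corresponding free energy is a 14.4 kcal/mol barrier at ωB97M-V/def2-TZVP//B3LYP-D3(BJ)/def2-SVP in the gas phase, in free energy (low modes after Grimme, 1 atm), above the complex of the two partners. Both zeros serve one and the same saddle point. Counted from the complex of the two partners the barrier in electronic energy at B3LYP-D3(BJ)/def2-SVP in the gas phase is 13.7 kcal/mol higher than counted from the separated molecules. One caution: in a basis of this size each partner borrows the other's basis functions once the two are close, which lowers the complex and the transition state by a few kcal/mol against the separated molecules (basis-set superposition).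

The last question is where the step leads. The blind forecast of -30.0 kcal/mol for the reaction energy in electronic energy between the separate, relaxed molecules of the two sides at ωB97M-V/def2-TZVP//B3LYP-D3(BJ)/def2-SVP in the gas phase came out 5.4 kcal/mol too low. The two sides show a reaction energy of -24.6 kcal/mol at ωB97M-V/def2-TZVP//B3LYP-D3(BJ)/def2-SVP in the gas phase, in electronic energy, between the separate, relaxed molecules of the two sides. A companion value is a reaction energy of -15.7 kcal/mol at B3LYP-D3(BJ)/def2-SVP in the gas phase, in electronic energy, between the minima at the two ends of the path. The path ends on a reaction energy of -16.3 kcal/mol at ωB97M-V/def2-TZVP//B3LYP-D3(BJ)/def2-SVP in the gas phase, in electronic energy, between the minima at the two ends of the path.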